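A: Both reactions share one frame and one step, written for the fluoro member as `F[C@@H:4]1[CH2:5][C@H:3]2[CH:6]=[CH:1][C@@H:10]1[CH:11]=[CH:2]2>>F[CH:4]=[CH2:5].[cH:3]1[cH:6][cH:1][cH:10][cH:11][cH:2]1`. A two-carbon bridge, C4 and C5, spans C10 and C3 of a ring that carries two double bonds, C6-C1 and C11-C2. C3-C5 and C10-C4 break, C4-C5 rises to a double bond, and the ring leaves as benzene while the bridge leaves as an alkene.

B: And what differs between the two?

A: One group, on C4: fluoro in one member, cyanomethyl in the other, whose reactant is `N#CC[C@@H:4]1[CH2:5][C@H:3]2[CH:6]=[CH:1][C@@H:10]1[CH:11]=[CH:2]2`. C4 is itself a reacting atom, and it loses its bond to C10.

B: The group stands on an atom that loses a bond, and C5 stands next to it. How high is each barrier? Does C10-C4, the bond at the carbon with the group, stretch the same way in both members? What happens at C3-C5, one atom further off?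

A: For the energies, the level is ωB97M-V/def2-TZVP//B3LYP-D3(BJ)/def2-SVP in the gas phase, the energies are given in electronic energy and a barrier is counted from the reactant at its lowest located minimum, unless something else is named. In the calculation, from the cyanomethyl member to the fluoro member the barrier in electronic energy above the reactant at its lowest located minimum at ωB97M-V/def2-TZVP//B3LYP-D3(BJ)/def2-SVP in the gas phase goes up by 3.4 kcal/mol, from 35.6 kcal/mol to 39.0 kcal/mol.

B: Take the transition states, and begin with C10-C4.

A: By bond order is meant the Wiberg bond order in the IAO basis, by charge the IAO charge, at B3LYP-D3(BJ)/def2-SVP. The two members are about the same in the C10-C4 distance, the charge on C3 and the charge on C10, all at the transition state.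

B: That leaves C3-C5. How long is it beside C10-C4 in each member?

A: C3-C5 at the transition state of the fluoro member, 2.09 Å, and C10-C4, 2.11 Å, are about the same. Turning to the cyanomethyl member, C3-C5 at the transition state of the cyanomethyl member, 2.06 Å, is shorter than C10-C4, 2.14 Å.

B: And how far has each bond come?

A: C10-C4 and C3-C5 are about equally far along at the transition state of the fluoro member, and at the transition state of the cyanomethyl member, C10-C4 and C3-C5 are about equally far along. Along the path, the transition state is central in both members.

B: What about the two carbons of the departing alkene, C4 with the group and C5 beside it?

A: On the carbon with the group, the charge on C4 at the transition state of the fluoro member, 0.15 e, is more positive than that at the transition state of the cyanomethyl member, -0.13 e. At its neighbour, the charge on C5 at the transition state of the cyanomethyl member, -0.27 e, is more positive than that at the transition state of the fluoro member, -0.31 e.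

B: Where does the step end, once benzene and the alkene are apart?

A: The reaction energy in electronic energy between the separate, relaxed molecules of the two sides at ωB97M-V/def2-TZVP//B3LYP-D3(BJ)/def2-SVP in the gas phase for the cyanomethyl member, 0.6 kcal/mol, and that for the fluoro member, 1.3 kcal/mol, are about the same.

B: And the barrier at the level of the geometries?

A: The barrier in electronic energy above the reactant at its lowest located minimum at B3LYP-D3(BJ)/def2-SVP in the gas phase for the cyanomethyl member, 28.6 kcal/mol, is lower than that for the fluoro member, 31.6 kcal/mol.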